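`C=[C:5](/[N:3]=[N:9]/C)[C:7](C)=O`

Three groups sit on C5 in the reactant: a methylene end joined by a carbon-carbon double bond, an acetyl group joined through its carbonyl carbon C7, and an azo group joined through N3. The second nitrogen of the azo group, N9, carries a methyl group, and C7 carries a methyl group and a doubly bonded oxygen. The chain of reacting atoms runs C7, C5, N3, N9, and its two ends, C7 and N9, are separated by C5 and N3. N3 and N9 share the double bond of the azo group, and C5-N3 is drawn as a single bond. The step as drawn is `C=[C:5](/[N:3]=[N:9]/C)[C:7](C)=O>>C=[C:5]=[N:3][N:9](C)[C:7](C)=O`. A class means here the same pattern of bonds that form, break or change their order, between the same elements; its members are steps of two public data sets, computed anew.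

Here the pattern consists of four bonds. C7-N9 forms and C7-C5 breaks, so the acetyl group leaves C5 and ends on N9. In the same step, C5-N3 rises to a double bond and N3-N9 drops to a single bond. At the saddle point the reacting atoms C5, N3, N9 and C7 form a ring of four atoms. The methylene end stays on C5 through its double bond, the methyl groups stay on C7 and N9, the acetyl oxygen stays on C7, and no hydrogen atom changes its place. What is new in the product is a cumulated chain: C5 now bears two double bonds, one to the methylene carbon and one to N3, and N9 bears three single bonds, to N3, to its methyl group and to the acetyl carbon C7.

The geometries come from B3LYP-D3(BJ)/def2-SVP; the barriers, electronic energies in the gas phase, count from the minimum at the reactant end of the path. At B3LYP/def2-SVP this step's barrier is 46.5 kcal/mol, at B3LYP-D3(BJ)/def2-SVP 46.2 kcal/mol: a move by -0.3 kcal/mol. In its class, 30 steps computed alike, the same change comes to -0.5 kcal/mol in the median and to between -1.1 kcal/mol and +0.3 kcal/mol in eight of ten: this step lies inside that span. A small median move, -0.5 kcal/mol: what counts on a next step of this class computed alike is the allowance, 0.8 kcal/mol around the barrier at B3LYP/def2-SVP with the median added: it held in eight of ten or more of these steps. On this step itself 46.5 kcal/mol with the median added gives 46.0 kcal/mol, 0.2 kcal/mol from the 46.2 kcal/mol at B3LYP-D3(BJ)/def2-SVP: within that allowance; with nothing added the two barriers lie 0.3 kcal/mol apart; this step is itself among the 30 steps counted.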